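How does this propargyl sulfinate reach its allenyl sulfone, and what barrier does the step have?

Begin with the groups around the reacting atoms, as drawn in `O=[S@@:6](C1CCC1)[O:2][CH2:5][C:4]#[CH:3]>>O=[S:6](C1CCC1)([CH:3]=[C:4]=[CH2:5])=[O:2]`. As drawn, from left to right, this step is a [2,3] rearrangement of a propargyl sulfinate to an allenyl sulfone. The reactant is a sulfinate ester: S6 carries a cyclobutyl ring of four carbons, an unlabelled oxygen joined by a double bond, and O2 joined by a single bond. S6 is a stereocentre as drawn. O2 links S6 to C5, a methylene carbon, and C5 stands next to the alkyne. That alkyne has C4 as its inner carbon and C3 as its terminal carbon, which bears one hydrogen. In the step, C5-O2 breaks and C3-S6 forms. In the product, C3 bears S6, one hydrogen and a double bond to C4. C4-C5 rises to a double bond. C5 is now the methylene end of an allene with C4 at its centre. O2-S6 rises to a double bond. S6 now holds two doubly bonded oxygens, as a sulfone.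

Electronic energies in the gas phase, barriers from the reactant at its lowest located minimum; both levels on geometries from B3LYP-D3(BJ)/def2-SVP. This step's barrier reads 33.8 kcal/mol at B3LYP-D3(BJ)/def2-SVP and 27.7 kcal/mol at B3LYP-D3(BJ)/def2-TZVP, a move by -6.1 kcal/mol. Computed alike, 85 steps of its class show a median move of -6.2 kcal/mol; eight of ten moves range from -7.2 kcal/mol to -5.6 kcal/mol: this step lies inside that span. The barrier at B3LYP-D3(BJ)/def2-TZVP of a next step computed alike is estimated by its barrier at B3LYP-D3(BJ)/def2-SVP with the class's median added, give or take 1.0 kcal/mol: eight of ten or more of the steps counted came within the allowance. Taken as it is, this step's barrier at B3LYP-D3(BJ)/def2-SVP misses the one at B3LYP-D3(BJ)/def2-TZVP by 6.1 kcal/mol; the sum comes to 27.6 kcal/mol with the median, 0.1 kcal/mol away: within the allowance. The 85 steps counted include this step.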